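The bonds to be made and broken sit between the labelled atoms of `CC(=O)c1ccccc1-[n:4]1[n:1][n:3][c:5](C)[n:8]1>>CC(=O)c1ccccc1[N-:4][N+:8]#[C:5]C.[N:1]#[N:3]`. The step drawn here, read from left to right, is a loss of dinitrogen from a 2,5-disubstituted tetrazole to a nitrile imine. Two bonds break, C5-N3 and N4-N1, and no pair of atoms that is unbonded in the reactant ends up bonded. The other two changes are on bonds already there: C5-N8 and N1-N3.

Worth spelling out the reactant, `CC(=O)c1ccccc1-[n:4]1[n:1][n:3][c:5](C)[n:8]1`, for later. Its five-membered ring runs N4, N1, N3, C5, N8 and back to N4: four nitrogens and one carbon. C5 carries a methyl group. N4 carries a benzene ring, and the ring carbon next to the point of attachment holds an acetyl group. N1, N3 and N8 carry no substituent.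

Note where the two broken bonds lie in that ring: C5-N3 and N4-N1 flank the N1-N3 pair, one on each side. Cutting both opens the five-membered ring and lifts out N1 and N3 as one unit, while N4, N8 and C5 stay joined as a chain.

What is new on the right: N1 and N3 are dinitrogen, `N#N`, with a triple bond between them. The other product, `C[C:5]#[N+:8][N-:4]c1ccccc1C(C)=O`, has a triple bond drawn at C5-N8, a formal positive charge on N8 and a formal negative charge on N4, with N4-N8 still in place. The acetyl group and the benzene ring are drawn the same on both sides.

Counted from the reactant at its lowest located minimum: electronic energies, gas phase, geometries from B3LYP-D3(BJ)/def2-SVP throughout. At B3LYP/def2-SVP this step's barrier is 36.9 kcal/mol, at B3LYP-D3(BJ)/def2-SVP 36.6 kcal/mol: a move by -0.3 kcal/mol. Of its class 171 steps are computed alike: for them that move has a median of -0.1 kcal/mol, and eight of ten lie between -0.6 kcal/mol and +0.2 kcal/mol: this step lies inside that span. The class's median move, -0.1 kcal/mol, is small: what counts on a next step of this class computed alike is the allowance: the barrier at B3LYP/def2-SVP with the median added came within 0.5 kcal/mol of the barrier at B3LYP-D3(BJ)/def2-SVP in eight of ten or more of these steps. This step's own sum, 36.8 kcal/mol, misses its barrier at B3LYP-D3(BJ)/def2-SVP by 0.2 kcal/mol: within the allowance; taken as it is, the barrier at B3LYP/def2-SVP misses that at B3LYP-D3(BJ)/def2-SVP by 0.3 kcal/mol; this step is one of the 171 steps counted.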